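Question: what does the calculation give for the barrier, the lengths of the changing bonds and the position of the transition state when `C=[C-:2][NH+:4]=[CH2:1]` takes up `C1[CH2:3][CH2:6]1` to give `C=C1CCCCN1`, and how does a blind forecast compare item by item?

The forecaster could see the drawn structures, the list of bonds that change, and what was asked. No energy, no length and no bond order was available to it. The structures say this much. Partner A is `C=[C-:2][NH+:4]=[CH2:1]`, which bears C1, C2 and N4, and partner B is `C1[CH2:3][CH2:6]1`, which bears C3 and C6. In partner A the carbon C2 carries a formal negative charge and a vinylidene-type methylene group, the nitrogen N4 carries a formal positive charge, and C1 is the methylene end doubly bonded to N4. Partner B is a three-membered ring of methylene groups. C3-C2 forms, C1-C6 forms, and C3-C6 breaks. The three atoms of partner A and the three carbons of the opened ring thus make up the six-membered ring of the product, with the exocyclic double bond on C2 next to the nitrogen.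

The forecaster reasoned that a ring sigma bond should be a poorer partner than a pi bond, since it would offer no low-lying empty orbital to take up electrons. It reasoned that the three-atom unit would have to pry the ring bond apart. The forecaster mistakenly thought that the vinyl-type group on C2 would spread the negative charge and so should make that end a weaker nucleophile; in fact the lone pair on C2 is orthogonal to that group's pi bond and cannot delocalise into it. The forecaster concluded that the activation energy would be high for an unactivated ring of this kind. For the geometry, the forecaster pictured the stretching of C3-C6 as the main event and expected that bond to be well extended at the saddle point. It expected C1-C6 to remain long there, since C6 would still be partly attached to C3. The forecaster judged that a transition state with one bond largely broken and another partly made should sit midway along the path.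

Now the calculation, beginning with the geometry. The optimised saddle point has a C3-C6 distance of 1.93 Å at the transition state, against a C3-C6 distance of 1.51 Å at the reactant end of the path. The blind forecast of 2.10 Å for C3-C6 at the transition state was 0.17 Å too long. The bond between the methylene end of partner A and the ring comes next: the structure shows a C1-C6 distance of 2.42 Å, and at the end of the reaction a C1-C6 distance of 1.54 Å at the product end of the path. On this length, the blind forecast of 2.50 Å for C1-C6 at the transition state was 0.08 Å too long, which counts as a hit. The remaining new bond appears with a C3-C2 distance of 2.31 Å.

For the energies a convention is needed: unless something else is named, an energy here is an electronic energy at M06-2X/def2-TZVP on geometries from B3LYP-D3(BJ)/def2-SVP in the gas phase, and a barrier is counted from the complex of the two partners. Splitting the climb into contributions, the 10.7 kcal/mol of electronic energy to distort partner A, the 38.9 kcal/mol of electronic energy to distort partner B and the electronic interaction energy of -7.6 kcal/mol between them add up to the barrier of 42.0 kcal/mol in electronic energy above the separated molecules at B3LYP-D3(BJ)/def2-SVP in the gas phase. With the geometries fixed, the calculation gives a 49.9 kcal/mol barrier in electronic energy above the complex of the two partners at ωB97M-V/def2-TZVP//B3LYP-D3(BJ)/def2-SVP in the gas phase. The reference value is a 51.1 kcal/mol barrier in electronic energy above the complex of the two partners at M06-2X/def2-TZVP//B3LYP-D3(BJ)/def2-SVP in the gas phase. The blind forecast of 40.0 kcal/mol for the barrier in electronic energy above the complex of the two partners at M06-2X/def2-TZVP//B3LYP-D3(BJ)/def2-SVP in the gas phase was 11.1 kcal/mol too low. The step ends with a -93.8 kcal/mol reaction energy in electronic energy between the minima at the two ends of the path at M06-2X/def2-TZVP//B3LYP-D3(BJ)/def2-SVP in the gas phase.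

How far have the bonds come at the saddle point? For this measure, the charges are IAO charges and the bond orders are of Wiberg's kind, in the IAO basis, at B3LYP-D3(BJ)/def2-SVP. Bond by bond, C3-C6 has made 39% of its change in bond order at the transition state, and C3-C2 has made 33% of its change in bond order. Likewise C1-C6 has made 32% of its change in bond order. Over the set, the three forming and breaking bonds have made 35% of their change in bond order on average. As to where the saddle point lies on the path, the blind forecast that the transition state would be central does not hold: the saddle point is early.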